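Notes to self, straight from the drawing, with the groups on and next to the reacting atoms in view: `F[C:8]([CH:6]=[CH2:9])=[CH2:7].C[C:5](c1ncco1)=[S:4]>>C[C@:5]1(c2ncco2)[CH2:7][C:8](F)=[CH:6][CH2:9][S:4]1`.

As drawn, from left to right, this step is a hetero-Diels-Alder reaction of a diene with a thiocarbonyl compound.

On the left stands the diene `[CH2:9]=[CH:6][C:8](=[CH2:7])F`, a chain of four carbons in the order C7, C8, C6, C9, with C7 and C9 as its methylene ends. Fluorine sits on the inner carbon C8, right next to C7, while C6, next to C9, carries a hydrogen. The partner `C[C:5](=[S:4])c1ncco1` has a carbon-sulfur double bond between C5 and S4. C5 carries a methyl group and an oxazole ring, attached through the ring carbon that lies between the ring oxygen and the ring nitrogen.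

On the right stands `C[C@:5]1(c2ncco2)[CH2:7][C:8](F)=[CH:6][CH2:9][S:4]1`, a single molecule with a new ring of six atoms, one of them sulfur. Two bonds form: C7-C5 is a new bond, and C9-S4 is a new bond. Nothing in the drawing breaks outright. C5-S4 drops to a single bond. C7-C8 drops to a single bond. C6-C9 drops to a single bond. C8-C6 rises to a double bond, and that puts the fluorine on a ring alkene carbon. C5 now holds four different groups: S4, C7, the methyl group and the oxazole ring. The product is drawn with a defined configuration at that centre.

The energies are electronic, in the gas phase; both levels are run on one set of geometries, from B3LYP-D3(BJ)/def2-SVP; a reaction energy is the difference between the separate, relaxed molecules of the two sides.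

This step's reaction energy is -36.3 kcal/mol at B3LYP-D3(BJ)/def2-SVP and -30.8 kcal/mol at B3LYP-D3(BJ)/def2-TZVP, a shift of +5.5 kcal/mol.

In this class, with 160 steps counted, shifts run from +4.4 kcal/mol to +6.3 kcal/mol in eight cases of ten, with a median of +5.4 kcal/mol; this step, not one of those counted, lies inside that span.

With a further step of this class in hand, add 5.4 kcal/mol to its reaction energy at B3LYP-D3(BJ)/def2-SVP to estimate the one at B3LYP-D3(BJ)/def2-TZVP, with a margin of 1.0 kcal/mol, that span's farthest reach from its median; the margin tells how well the one level can stand in for the other in this class, not how accurate either is.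

On this step: -36.3 kcal/mol plus 5.4 kcal/mol gives -30.9 kcal/mol; at B3LYP-D3(BJ)/def2-TZVP the calculation gives -30.8 kcal/mol; the difference, 0.1 kcal/mol, is inside the margin; taken over unchanged, the value at B3LYP-D3(BJ)/def2-SVP would lie 5.5 kcal/mol from the one at B3LYP-D3(BJ)/def2-TZVP. With the geometries unchanged, a better level, ωB97M-V/def2-TZVP, gives this step a reaction energy of -40.6 kcal/mol.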